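You ask: where can the dimethylboryl group on this ring go next, and how high is each way?

Let us start with the drawing, `C[B:5](C)[C@H:9]1[CH:1]=[CH:4][CH:7]=[C:8]1c1ccncc1`. The molecule is a five-membered carbon ring. C9 is the one saturated ring carbon, and it carries B5, with its two methyl groups, and a hydrogen. C9 has two ring neighbours. On one side stands C1, which carries a hydrogen. On the other side stands C8, which carries the pyridyl ring. The ring double bonds are C1-C4 and C7-C8. Boron thus has two neighbouring carbons to slide to, and that is the fork.

The first path is the shift away from the group: `C[B:5](C)[C@H:9]1[CH:1]=[CH:4][CH:7]=[C:8]1c1ccncc1>>C[B:5](C)[C@@H:1]1[CH:9]=[C:8](c2ccncc2)[CH:7]=[CH:4]1`. B5-C1 forms and B5-C9 breaks. C9-C8 and C4-C7 each rise to a double bond, and C1-C4 and C7-C8 each drop to a single bond. The product is `C[B:5](C)[C@H:1]1[CH:4]=[CH:7][C:8](c2ccncc2)=[CH:9]1`, with boron on C1 and the pyridyl ring still on C8.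

The second path is the shift onto the substituted carbon: `C[B:5](C)[C@H:9]1[CH:1]=[CH:4][CH:7]=[C:8]1c1ccncc1>>C[B:5](C)[C@@:8]1(c2ccncc2)[CH:9]=[CH:1][CH:4]=[CH:7]1`. B5-C8 forms and B5-C9 breaks. C9-C1 and C7-C4 each rise to a double bond, and C8-C7 and C4-C1 each drop to a single bond. The product is `C[B:5](C)[C:8]1(c2ccncc2)[CH:9]=[CH:1][CH:4]=[CH:7]1`, where C8 carries boron and the pyridyl ring side by side.

From these structures alone, what would one expect? The forecaster reasoned that the shift onto C8 would suffer on two counts. It reasoned that C8 would have to hold the boryl group and the pyridyl ring on one carbon, and it expected that burden to be felt already at the transition state. It also reasoned that the pyridyl ring would lose its conjugation with the diene as C8 pyramidalised. The shift to C1 should keep the pyridyl ring on a diene carbon throughout, and boron should land on a carbon bearing a hydrogen. The forecaster judged that any help from the pyridyl ring at C8 would be spread over the ring. The forecaster expected that the shift away from the group would have the lower barrier. The forecaster also guessed a size for the gap between the two barriers.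

Barriers are counted from the reactant at its lowest located minimum; unless something else is named they are given in electronic energy, in the gas phase, at ωB97M-V/def2-TZVP//B3LYP-D3(BJ)/def2-SVP. The blind forecast that the shift away from the group path would have the lower barrier holds: the barrier in electronic energy above the reactant at its lowest located minimum at ωB97M-V/def2-TZVP//B3LYP-D3(BJ)/def2-SVP in the gas phase on the shift away from the group path, 4.2 kcal/mol, is lower than that on the shift onto the substituted carbon path, 7.4 kcal/mol. On the size of the gap, the blind forecast of 3.5 kcal/mol for the gap by which the shift away from the group path would lie below the other, both barriers taken in electronic energy above the reactant at its lowest located minimum at ωB97M-V/def2-TZVP//B3LYP-D3(BJ)/def2-SVP in the gas phase, came out 0.3 kcal/mol too large, which counts as a hit.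

Now let us follow each path to its transition state. By bond order is meant the Wiberg bond order in the IAO basis, by charge the IAO charge, at B3LYP-D3(BJ)/def2-SVP. Take the shift away from the group, with B5-C1 forming and B5-C9 breaking. The two forming and breaking bonds have made 57% of their change in bond order on average at the transition state of the shift away from the group path. The transition state of the shift away from the group path is central. The atom receiving boron has a charge of -0.19 e on C1 at the transition state of the shift away from the group path.

Next comes the shift onto the substituted carbon, with B5-C8 forming and B5-C9 breaking. The two forming and breaking bonds have made 65% of their change in bond order on average at the transition state of the shift onto the substituted carbon path. The transition state of the shift onto the substituted carbon path is late. Here the atom receiving boron has a charge of -0.07 e on C8 at the transition state of the shift onto the substituted carbon path.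

With both transition states in view, back to the barriers: the barrier in electronic energy above the reactant at its lowest located minimum at ωB97M-V/def2-TZVP//B3LYP-D3(BJ)/def2-SVP in the gas phase of the shift away from the group path lies 3.2 kcal/mol below that of the shift onto the substituted carbon path. The shift away from the group path is favoured over the shift onto the substituted carbon path, of the paths computed.

What sets the two transition states apart? Put side by side, the mean share of their change in bond order that the two forming and breaking bonds have made at the transition state of the shift onto the substituted carbon path, 65%, is larger than that at the transition state of the shift away from the group path, 57%. For the remaining features, the two paths are about the same in the charge on B5, the charge on C9 and the synchronicity, all at the transition state.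

Now look at the two products. The reaction energy in electronic energy between the separate, relaxed molecules of the two sides at ωB97M-V/def2-TZVP//B3LYP-D3(BJ)/def2-SVP in the gas phase on the shift away from the group path, 1.8 kcal/mol, is lower than that on the shift onto the substituted carbon path, 5.6 kcal/mol.

Finally, the barrier in electronic energy above the reactant at its lowest located minimum at B3LYP-D3(BJ)/def2-SVP in the gas phase on the shift away from the group path, 5.3 kcal/mol, is lower than that on the shift onto the substituted carbon path, 9.6 kcal/mol.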